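`C[c:1]1[n:10][n:7][cH:9][n:6][n:3]1.C[C:11](C)=[CH2:2]>>C[C@:1]12[N:10]=[N:7][C@H:9]([N:6]=[N:3]1)[CH2:2][C:11]2(C)C`

`C[c:1]1[n:10][n:7][cH:9][n:6][n:3]1.CS(=O)(=O)[C:11](C)=[CH2:2]>>CS(=O)(=O)[C@:11]1(C)[C@:1]2(C)[N:10]=[N:7][C@@H:9]([N:6]=[N:3]2)[CH2:2]1`

Each of the two reactions drawn here, read from left to right, is a Diels-Alder reaction of an azine with an alkene or allene.

The one change between the two structures is on C11 of the alkene: the methyl member has two methyl groups there, and the methylsulfonyl member has one methyl group and one methylsulfonyl group, attached through its sulfur. The azine is common to both members. It is a six-membered ring of four nitrogens and two carbons, with a methyl group on one ring carbon and a hydrogen on the other. Going round the ring from the carbon with the methyl group, the atoms are C1, N3, N6, C9, N7 and N10. The alkene has a methylene end, C2, doubly bonded to C11. In both members two new bonds form, C1-C11 and C9-C2, and no bond breaks. C11-C2 drops to a single bond. N3-N6 rises to a double bond, as does N10-N7, while C1-N3, C1-N10, N6-C9 and N7-C9 each drop to a single bond. The changed group stands directly on C11, an atom that takes one of the new bonds. Each product is a bicycle in which C1 and C9 are the bridgeheads, joined by three bridges of two atoms each: N3-N6, N10-N7 and C11-C2.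

The geometries come from the gas phase for both media; at 1.0 kcal/mol or less a gap counts as too close to call; the numbers compared are electronic energies at B3LYP-D3(BJ)/def2-SVP; either member's barrier starts from the separated molecules. The barriers in the gas phase are 10.6 kcal/mol for the methyl member and 11.0 kcal/mol for the methylsulfonyl member: the two lie 0.4 kcal/mol apart, too close to call. In a conductor-like polarizable continuum model of toluene the calculation gives 10.1 kcal/mol for the methyl member and 12.4 kcal/mol for the methylsulfonyl member, a gap of 2.3 kcal/mol with the methyl member as the lower. From the gas phase to the conductor-like model of toluene the methyl member's barrier moves by -0.5 kcal/mol and the methylsulfonyl member's by +1.4 kcal/mol; the gap, the methylsulfonyl member's barrier less the methyl member's, goes from +0.4 kcal/mol to +2.3 kcal/mol: a move of 1.9 kcal/mol. Among 406 counted pairs that 314 reactions of the class form, 0.5 kcal/mol is the median size of a barrier's move and 0.3 kcal/mol that of a gap's; eight of ten gaps move by 0.7 kcal/mol or less; where the gap is called in the gas phase, in 254 pairs, the order holds in the conductor-like model of toluene in 222, turns in none and is too close to call in 32; the count takes in this pair too. If a further pair of this class is in question, the gap in the conductor-like model of toluene is usually found within 0.7 kcal/mol of the gap in the gas phase; a barrier by itself moves by 0.5 kcal/mol in the median, more than a gap (0.3 kcal/mol) but less than twice as far; none of these numbers says how accurate the continuum model is. The gap of this pair moves by 1.9 kcal/mol, which lies beyond the 0.7 kcal/mol that covers eight cases of ten; too close to call in the gas phase, the pair's order is called in the conductor-like model of toluene: the methyl member has the lower barrier.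

How often such an estimate holds was counted on some computed cases of the class; for further cases it may hold less often.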